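Trifluoromethyl member: `C[c:9]1[cH:2][cH:6]c(=O)o[cH:3]1.FC(F)(F)[C:8]#[CH:7]>>C[C:9]1=[CH:2][C@@H:6]2C(=O)O[C@H:3]1[CH:7]=[C:8]2C(F)(F)F`. Difluoromethyl member: `C[c:9]1[cH:2][cH:6]c(=O)o[cH:3]1.FC(F)[C:8]#[CH:7]>>C[C:9]1=[CH:2][C@H:6]2C(=O)O[C@@H:3]1[CH:7]=[C:8]2C(F)F`. The two reactions shown share their class: either one, taken from left to right as drawn, is a Diels-Alder reaction of a 2-pyrone with an alkyne.

Common to both members: the pyrone on the left, with its methyl group on C9, and the alkyne partner beside it, whose end carbon C7 carries a hydrogen. Each left-hand side is these two separate molecules; each right-hand side is one bridged bicyclic molecule. The new bonds are the same two in both members: C6-C8 forms and C3-C7 forms. No bond breaks as drawn; every pair of atoms bonded on the left is still bonded on the right. What changes beyond that is where the multiple bonds stand. C6-C2 drops to a single bond. C9-C3 drops to a single bond. C2-C9 rises to a double bond. C8-C7 drops from a triple to a double bond. The one changed group sits on C8: the trifluoromethyl member has a trifluoromethyl group there, the difluoromethyl member a difluoromethyl group, with a hydrogen in place of one fluorine. On the left, C8 is an alkyne carbon bonded to C7. On the right, C8 is a ring carbon, bonded to C6 through a new bond and doubly bonded to C7. On either side the group stands directly on an atom whose bonds change.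

The reaction energies compared are electronic ones, for the gas phase; the same structures, those optimised at B3LYP-D3(BJ)/def2-SVP, are used at both levels; lower means further towards the negative; at 1.0 kcal/mol or less apart, two reaction energies are too close to call; for both members the reaction energy is taken between the separate, relaxed molecules of the two sides, right-hand side less left-hand side. The trifluoromethyl member has a reaction energy of -45.9 kcal/mol at B3LYP-D3(BJ)/def2-SVP, the difluoromethyl member one of -44.3 kcal/mol; the trifluoromethyl member's reaction energy is the lower of the two, by 1.6 kcal/mol. The reaction energies at ωB97M-V/def2-TZVP are -47.7 kcal/mol (the trifluoromethyl member) and -45.9 kcal/mol (the difluoromethyl member), so that the trifluoromethyl member lies 1.8 kcal/mol lower. The difluoromethyl member's reaction energy less the trifluoromethyl member's equals the energy of an exchange on paper, in which the difluoromethyl member's reaction runs forwards and the trifluoromethyl member's backwards. On going from B3LYP-D3(BJ)/def2-SVP to ωB97M-V/def2-TZVP the reaction energy of the trifluoromethyl member shifts by -1.8 kcal/mol, the one of the difluoromethyl member by -1.6 kcal/mol; the difference between the two changes by 0.2 kcal/mol, from +1.6 kcal/mol to +1.8 kcal/mol. From 320 reactions of this class 550 pairs were formed and counted: signs aside, the median is 2.0 kcal/mol for a reaction energy's shift and 0.4 kcal/mol for a difference's change, and 0.9 kcal/mol bounds the change in eight pairs out of ten; a lower member can be named at B3LYP-D3(BJ)/def2-SVP in 430 pairs: at ωB97M-V/def2-TZVP the same member is lower in 405, the other in none, and the call is too close in 25; this pair is one of the pairs counted for the class. For a pair of the class that was not counted, the difference at B3LYP-D3(BJ)/def2-SVP serves as the estimate at ωB97M-V/def2-TZVP, to within 0.9 kcal/mol eight times out of ten; the ranking is kept in 405 of 430 ranked pairs; for a single reaction energy the median shift is 2.0 kcal/mol: at least twice a difference's 0.4 kcal/mol; the accuracy of either level is not what these counts test. This pair: a change of 0.2 kcal/mol in the difference, within the 0.9 kcal/mol that covers eight pairs in ten; the ranking is the same both times: the trifluoromethyl member lies lower at B3LYP-D3(BJ)/def2-SVP and at ωB97M-V/def2-TZVP.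

How often such an estimate holds was counted on some computed cases of the class; for further cases it may hold less often.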